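The 4-chlorophenyl member: `C/[N+:2]([O-:9])=[CH:7]/c1ccc(Cl)cc1.C1[CH:6]=[CH:5]1>>C[N:2]1[O:9][C@H:5]2C[C@H:6]2[C@@H:7]1c1ccc(Cl)cc1`. The methyl member: `C/[CH:7]=[N+:2](/C)[O-:9].C1[CH:6]=[CH:5]1>>C[C@@H:7]1[N:2](C)[O:9][C@H:5]2C[C@@H:6]12`. The pair shown is made of two reactions of a single class: from left to right as drawn, a 1,3-dipolar cycloaddition of a nitrone to an alkene each time.

Both reactions start from the same alkene, `[CH:5]1=[CH:6]C1`, a three-membered carbon ring with a double bond between C5 and C6 and a methylene group as its third atom. Its partner on the left-hand side is a nitrone in each case: N2 carries a methyl group and O9, bears a positive formal charge and is double-bonded to C7, while O9 bears a negative formal charge. C7 carries one hydrogen atom and the varied group. The right-hand side of each reaction holds one molecule: N2, O9, C5, C6 and C7 make up a ring of five atoms, and this ring shares C5 and C6 with the three-membered ring. The right-hand side has two bonds that the left-hand side lacks: C7-C6 forms, and O9-C5 forms. C7-N2 drops to a single bond, and C6-C5 drops to a single bond. The formal charges on N2 and O9 are gone. The 4-chlorophenyl member has a 4-chlorophenyl group on C7 where the methyl member has a methyl group. On both sides of each reaction, this group stands directly on C7, an atom whose bonds change.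

The level B3LYP-D3(BJ)/def2-SVP and electronic energy are common to the four reaction energies; two reaction energies within 1.0 kcal/mol of each other are too close to call; otherwise the more negative one is named as the lower; right-hand side less left-hand side, taken between the separate, relaxed molecules of the two sides: that is either member's reaction energy; reactants and products keep their gas-phase structures, and the solvent model is applied to these in a single-point calculation. In the gas phase, -48.9 kcal/mol is computed as the reaction energy of the 4-chlorophenyl member, -52.1 kcal/mol as that of the methyl member: a difference of 3.2 kcal/mol, and the methyl member lies lower. Taken in a conductor-like polarizable continuum model of acetonitrile, the reaction energy is -45.4 kcal/mol in the 4-chlorophenyl member's case and -48.2 kcal/mol in the methyl member's: the methyl member is lower in reaction energy by 2.8 kcal/mol. Run the methyl member's reaction forwards and the 4-chlorophenyl member's backwards, on paper: the energy of that exchange is the methyl member's reaction energy less the 4-chlorophenyl member's. The shifts from the gas phase to the conductor-like model of acetonitrile are +3.5 kcal/mol (the 4-chlorophenyl member) and +3.9 kcal/mol (the methyl member); that takes the difference from -3.2 kcal/mol to -2.8 kcal/mol: a change of 0.4 kcal/mol. Within the class (286 counted pairs from 353 reactions), this change of medium shifts a reaction energy by 3.9 kcal/mol and the difference within a pair by 0.7 kcal/mol, median sizes; in eight pairs out of ten the difference changes by at most 1.4 kcal/mol; ranking is possible in the gas phase for 195 pairs: in the conductor-like model of acetonitrile the ranking comes out the same in 161, opposite in none, too close to call in 34; this pair was itself counted. For one more pair from the class, the difference in the gas phase is kept as the estimate in the conductor-like model of acetonitrile, with 1.4 kcal/mol either way covering eight cases out of ten; of the 195 ranked pairs the ranking survives in 161; one reaction energy alone shifts by 3.9 kcal/mol in the median, at least double the 0.7 kcal/mol of a difference; the accuracy of the continuum model is not what these counts test. The rule, applied to this pair, misses by 0.4 kcal/mol, within the 1.4 kcal/mol allowed; the methyl member stays the lower member, in the gas phase and in the conductor-like model of acetonitrile.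

How often such an estimate holds was counted on some computed cases of the class; for further cases it may hold less often.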